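`O=[C:4]=[C:1](Cl)Cl.CCC[C:3]#[C:2]C(F)(F)F`

Two new bonds have to be made, C1-C3 and C4-C2, when the two molecules in `O=[C:4]=[C:1](Cl)Cl.CCC[C:3]#[C:2]C(F)(F)F>>CCC[C:3]1=[C:2](C(F)(F)F)[C:4](=O)[C:1]1(Cl)Cl` meet. C1 carries the two chlorines, C4 the oxygen, C2 the trifluoromethyl group and C3 the propyl chain. C1-C4 drops to a single bond. C2-C3, drawn as a triple bond on the left, is drawn as a double bond in the ring on the right. The drawing fixes who ends up joined to whom: the carbon with the chlorines goes to the propyl end of the alkyne, and the carbonyl carbon goes to the trifluoromethyl end. The product as drawn has a four-membered ring.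

As drawn, from left to right, this step is a [2+2] cycloaddition of a ketene with an alkyne to a cyclobutenone.

Anyone planning this step wants to ask two things. How high is the barrier, and what happens to that figure when the energy is worked out at another level? The saddle point and the minima on both sides were optimised at B3LYP-D3(BJ)/def2-SVP, and every other level here is a single-point energy on those geometries.

Unless something else is named, barriers are counted from the separated molecules and given in electronic energy, in the gas phase, at B3LYP-D3(BJ)/def2-SVP. On that footing the step has a barrier that comes to 8.6 kcal/mol in electronic energy above the separated molecules at B3LYP-D3(BJ)/def2-SVP in the gas phase. For the whole step the calculation reports a -61.8 kcal/mol reaction energy in electronic energy between the separate, relaxed molecules of the two sides at B3LYP-D3(BJ)/def2-SVP in the gas phase.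

Next in line, with the same basis set, comes B3LYP/def2-SVP. What does the barrier come to there? The step now shows a barrier that comes to 17.7 kcal/mol in electronic energy above the separated molecules at B3LYP/def2-SVP//B3LYP-D3(BJ)/def2-SVP in the gas phase. Set against B3LYP-D3(BJ)/def2-SVP, B3LYP/def2-SVP//B3LYP-D3(BJ)/def2-SVP raises the barrier, counted from the separated molecules, by 9.1 kcal/mol; both barriers are in electronic energy in the gas phase. The two sides of the reaction are separated by a -52.6 kcal/mol reaction energy in electronic energy between the separate, relaxed molecules of the two sides at B3LYP/def2-SVP//B3LYP-D3(BJ)/def2-SVP in the gas phase.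

Now keep the method of the geometry and swap the basis set, which gives B3LYP-D3(BJ)/6-31G(d). What is the barrier now? The calculation arrives at a barrier that comes to 7.0 kcal/mol in electronic energy above the separated molecules at B3LYP-D3(BJ)/6-31G(d)//B3LYP-D3(BJ)/def2-SVP in the gas phase. Set against B3LYP-D3(BJ)/def2-SVP, B3LYP-D3(BJ)/6-31G(d)//B3LYP-D3(BJ)/def2-SVP lowers the barrier, counted from the separated molecules, by 1.6 kcal/mol; both barriers are in electronic energy in the gas phase. The whole step comes to a -62.6 kcal/mol reaction energy in electronic energy between the separate, relaxed molecules of the two sides at B3LYP-D3(BJ)/6-31G(d)//B3LYP-D3(BJ)/def2-SVP in the gas phase.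

Two levels remain, and each uses another method and another basis set. The next is M06-2X/def2-TZVP. Here the step has a barrier that comes to 15.7 kcal/mol in electronic energy above the separated molecules at M06-2X/def2-TZVP//B3LYP-D3(BJ)/def2-SVP in the gas phase. Set against B3LYP-D3(BJ)/def2-SVP, M06-2X/def2-TZVP//B3LYP-D3(BJ)/def2-SVP raises the barrier, counted from the separated molecules, by 7.1 kcal/mol; both barriers are in electronic energy in the gas phase. Its balance for the reaction is a -53.6 kcal/mol reaction energy in electronic energy between the separate, relaxed molecules of the two sides at M06-2X/def2-TZVP//B3LYP-D3(BJ)/def2-SVP in the gas phase.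

That leaves PBE0-D3(BJ)/def2-TZVP. And the reaction energy there? The computed value is a -61.8 kcal/mol reaction energy in electronic energy between the separate, relaxed molecules of the two sides at PBE0-D3(BJ)/def2-TZVP//B3LYP-D3(BJ)/def2-SVP in the gas phase. For the climb to the saddle point, this last set of single points yields a barrier that comes to 10.0 kcal/mol in electronic energy above the separated molecules at PBE0-D3(BJ)/def2-TZVP//B3LYP-D3(BJ)/def2-SVP in the gas phase. Set against B3LYP-D3(BJ)/def2-SVP, PBE0-D3(BJ)/def2-TZVP//B3LYP-D3(BJ)/def2-SVP raises the barrier, counted from the separated molecules, by 1.4 kcal/mol; both barriers are in electronic energy in the gas phase.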